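Question: how high is the barrier for the addition of `[CH2:3]=[N+:9]([O-:2])CC(=O)OC` to `O=C1[CH:8]=[CH:6]CO1`, and what does the transition state look like?

The forecaster could see the drawn structures, the list of bonds that change, and the level and medium asked for; it could see no energy, no length and no bond order. What anyone can read off the drawing is this. To name the two molecules, partner A is `[CH2:3]=[N+:9]([O-:2])CC(=O)OC`, which bears O2, C3 and N9, and partner B is `O=C1[CH:8]=[CH:6]CO1`, which bears C6 and C8. In partner A the positively charged N9 is double-bonded to the methylene carbon C3 and carries the negatively charged O2, and its remaining substituent is a methylene group bearing a methyl ester. Partner B is a five-membered lactone ring whose double bond joins C8, next to the carbonyl group, and C6, next to the ring methylene group. Two bonds form: C3-C8 closes between carbon and carbon, and O2-C6 closes between oxygen and carbon. C3-N9 drops to a single bond, and C8-C6 drops to a single bond too. The product `COC(=O)CN1C[C@H]2C(=O)OC[C@H]2O1` holds a new five-membered ring fused to the lactone.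

The forecaster reasoned that both new bonds would form in a single step through a cyclic arrangement. It thought that the unsubstituted carbon end should make partner A a small and reactive reagent, and that the conjugated carbonyl group should polarise the double bond of partner B. The forecaster argued that the occupied orbital of partner A would be the controlling one, and that the two ends would pair sensibly with C6 and C8. For the lengths, the forecaster judged the carbon-carbon bond the stronger and more covalent of the two, so it expected C3-C8 to be the more advanced and O2-C6 to be somewhat longer. For the barrier, it reasoned that the cyclic, cis-disubstituted alkene should raise the cost a little relative to an open-chain acrylate, while it expected the small partner A to keep that cost down. It also expected the complex of the two molecules to lie below the separated ones. With both new bonds still extended and the reacting carbons already pyramidalising, the forecaster concluded that the transition state should be neither reactant-like nor product-like.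

Now the calculation, beginning with the geometry. The reacting atoms form a ring of five atoms at the saddle point, in the endo arrangement, and the path has a single stage. The optimised saddle point has C3-C8 at 2.20 Å at the transition state. On this carbon-carbon distance, the forecast of 2.20 Å for C3-C8 was exactly right, which counts as a hit. The oxygen end of partner A shows O2-C6 at 1.96 Å. The forecast of 2.30 Å for O2-C6 was 0.34 Å too long. For scale, the finished ring has C3-C8 at 1.55 Å at the product end of the path and O2-C6 at 1.43 Å.

The next question is the height of the climb. As a convention, barriers are counted from the complex of the two partners; unless something else is named they are given in electronic energy, in the gas phase, at ωB97M-V/def2-TZVP//B3LYP-D3(BJ)/def2-SVP. The computed path has a barrier in electronic energy above the complex of the two partners at ωB97M-V/def2-TZVP//B3LYP-D3(BJ)/def2-SVP in the gas phase that comes to 16.5 kcal/mol. Regarding that height, the blind forecast of 16.5 kcal/mol for the barrier in electronic energy above the complex of the two partners at ωB97M-V/def2-TZVP//B3LYP-D3(BJ)/def2-SVP in the gas phase was exactly right, which counts as a hit. Beyond the saddle point lies a reaction energy of -25.4 kcal/mol in electronic energy between the minima at the two ends of the path at ωB97M-V/def2-TZVP//B3LYP-D3(BJ)/def2-SVP in the gas phase.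

What remains is how far the bonding has come at the saddle point. For the terms used, charges are IAO charges and bond orders are Wiberg bond orders in the IAO basis, at B3LYP-D3(BJ)/def2-SVP. Bond by bond, C3-C8 stands at 38% of its change in bond order at the transition state, and O2-C6 stands at 44% of its change in bond order. The forecaster's guess that C3-C8 would be the more advanced bond did not hold: O2-C6 is both further along and shorter. Over the pair, on average the two forming bonds stand at 41% of their change in bond order. As to where the saddle point stands along the path, the blind forecast that the transition state would be central holds: the transition state is central.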